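`C[CH:8](C)[O:4]/[CH:1]=[N:2]\[NH:9]N`

What does this step do to its atoms, and what difference does the kind of calculation make to its barrier, here and on a next step of the same class?

Start with the drawing, where an isopropyl group sits on O4, O4 sits on C1, and N9 carries one hydrogen and an amino group: `C[CH:8](C)[O:4]/[CH:1]=[N:2]\[NH:9]N>>C[CH:8](C)[N@@H+:9](N)/[N:2]=[CH:1]\[O-:4]`. The steps classed with this one are steps that start from one molecule, taken from two public data sets and computed anew; they share one pattern of bonds with it: a carbon-nitrogen bond forms and a carbon-oxygen bond breaks. For the class it counts which bonds change and which of them share an atom, nothing else in the molecule; no member has more than 10 non-hydrogen atoms.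

The reactant is an open chain with no formal charge. At its isopropyl end, C8 bears two methyl groups and one hydrogen, and its one bond to a heteroatom goes to O4. C1 bears one hydrogen and stands between O4 and N2, with a double bond to N2. N2 has C1 and N9 as its only neighbours. Along the chain, C1 and N2 are the two atoms that lie between O4 and N9.

In this step C8-O4 breaks and C8-N9 forms, which hands the isopropyl group from O4 to N9. New in the product is the C8-N9 bond: N9 now bears the isopropyl group beside its hydrogen and amino group and carries a positive formal charge, while O4, bound to C1 alone, carries a negative one.

Counted from the minimum at the reactant end of the path: electronic energies, gas phase, geometries from B3LYP-D3(BJ)/def2-SVP throughout. At B3LYP/def2-SVP this step's barrier is 42.5 kcal/mol, at B3LYP-D3(BJ)/def2-SVP 40.4 kcal/mol: a move by -2.1 kcal/mol. That move has a median of -0.8 kcal/mol in its class (120 steps computed alike) and runs from -1.8 kcal/mol to -0.2 kcal/mol in eight of ten: this step lies under the lower end of that span. A median move of -0.8 kcal/mol is less than the scatter around it: the allowance counts for more than the median; what carries over to a next step computed alike is the barrier at B3LYP/def2-SVP plus the class's median, with an allowance of 1.0 kcal/mol, as an estimate of the barrier at B3LYP-D3(BJ)/def2-SVP: the sum lay that near in eight of ten or more of the steps counted. On this step itself the barrier at B3LYP/def2-SVP lies 2.1 kcal/mol from the one at B3LYP-D3(BJ)/def2-SVP; the median added brings it to 41.7 kcal/mol, 1.3 kcal/mol away: outside the allowance. This step is itself among the 120 steps counted.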